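`CC[C@@H:5](C(C)(C)C)[C:7](=O)[CH:1]=[N+:3]=[N-:4]>>CC[C@@H:5](C(C)(C)C)[CH:1]=[C:7]=O.[N:3]#[N:4]`

`CC[C@@H:5](CC(=O)OC)[C:7](=O)[CH:1]=[N+:3]=[N-:4]>>CC[C@@H:5](CC(=O)OC)[CH:1]=[C:7]=O.[N:3]#[N:4]`

As drawn, from left to right, either reaction is a Wolff rearrangement.

In the tert-butyl member and in the (methoxycarbonyl)methyl member alike, the reacting part is a diazo ketone: the carbonyl carbon C7 is bonded on one side to C1, a CH carbon that carries the diazo unit N3 and N4, and on its other side to C5. C5 also bears a hydrogen and an ethyl group. Three bonds are drawn as changing in each reaction: C5-C1 forms, C5-C7 breaks and C1-N3 breaks. C7-C1, a single bond in the diazo ketone, rises to a double bond, and N3-N4 rises from a double to a triple bond. The one group that differs sits on C5, an atom on which one bond forms and another breaks. The tert-butyl member has a tert-butyl group there, its quaternary carbon bonded straight to C5. The (methoxycarbonyl)methyl member has a methylene bonded to C5, and that methylene carries a methyl ester. Neither group has a bond of its own that forms or breaks. Each reaction gives two products: a ketene, in which C1 is double-bonded to C7 and C7 to the oxygen, with C5 on C1, and a molecule of nitrogen made of N3 and N4.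

Which barrier is the lower is said only for gaps over 1.0 kcal/mol; the barriers are given in electronic energy, in the gas phase; both levels use one set of geometries, optimised at B3LYP-D3(BJ)/def2-SVP; the two barriers have the same kind of zero: the reactant at its lowest located minimum.

At M06-2X/def2-TZVP the calculation gives 36.8 kcal/mol for the tert-butyl member and 35.6 kcal/mol for the (methoxycarbonyl)methyl member: the (methoxycarbonyl)methyl member has the lower barrier, by 1.2 kcal/mol.

At ωB97M-V/def2-TZVP one finds a barrier of 32.8 kcal/mol for the tert-butyl member and of 31.4 kcal/mol for the (methoxycarbonyl)methyl member; the gap is 1.4 kcal/mol, and the lower barrier is the (methoxycarbonyl)methyl member's.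

The barriers move by -4.0 kcal/mol for the tert-butyl member and by -4.2 kcal/mol for the (methoxycarbonyl)methyl member between M06-2X/def2-TZVP and ωB97M-V/def2-TZVP; the gap between the two, counted as the (methoxycarbonyl)methyl member's barrier less the tert-butyl member's, changes from -1.2 kcal/mol to -1.4 kcal/mol, by 0.2 kcal/mol.

Taking the counted pairs of the class together, 135 pairs of 108 reactions, the median size of a barrier's move is 4.1 kcal/mol, that of a gap's move 0.3 kcal/mol; 0.5 kcal/mol or less is the move of eight gaps in ten; 82 of the pairs have a gap that is called at M06-2X/def2-TZVP: at ωB97M-V/def2-TZVP the order is kept in 81 of these, turned round in none and too close to call in 1; this pair is among those counted.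

For a further pair of this class, the estimate of the gap at ωB97M-V/def2-TZVP is the gap at M06-2X/def2-TZVP, to within 0.5 kcal/mol in eight cases of ten; the barriers themselves move at least twice as far: 4.1 kcal/mol in the median against 0.3 kcal/mol; the 0.5 kcal/mol comes from the spread of the gaps' moves and says nothing of the error of either level.

This pair's gap moves by 0.2 kcal/mol, within the allowance of 0.5 kcal/mol; and the order stands: the lower barrier is the (methoxycarbonyl)methyl member's at M06-2X/def2-TZVP and at ωB97M-V/def2-TZVP.

How often such an estimate holds was counted on some computed cases of the class; for further cases it may hold less often.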